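Reading `C[c:4]1[n:5][n:3][n:8](-c2ccccc2Cl)[n:1]1>>C[C:4]#[N+:1][N-:8]c1ccccc1Cl.[N:5]#[N:3]` for the bonds that have to be made and broken: C4-N5 and N8-N3 break, and C4-N1 and N3-N5, each a ring bond on the left, are triple bonds on the right. The step drawn here, read from left to right, is a loss of dinitrogen from a 2-substituted tetrazole to a nitrile imine.

Left side, one molecule: a five-membered ring of one carbon and four nitrogens, with a substituent on the carbon and another on one nitrogen. As drawn, this ring carries zero formal charges. Right side, two molecules. The two breaking bonds flank N3-N5, one on each side of it, and they split the ring into a two-atom fragment and a three-atom fragment. The two-atom fragment is dinitrogen, made of N3 and N5 alone: N5 has lost its ring bond to C4, N3 has lost its ring bond to N8, and each nitrogen has the other as its one neighbour. The three-atom fragment is an open chain of C4, N1 and N8 in a row, with a formal plus charge on N1 and a formal minus charge on N8. C4 has three neighbours on the left and two on the right, and N8 has the same count on each side as C4. Outside the ring, C4 bears a methyl group and N8 bears an ortho-chlorophenyl group.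

A single level serves throughout, B3LYP-D3(BJ)/def2-SVP in the gas phase, for geometries and harmonic frequencies too; throughout this class one molecule becomes two; for both reaction energies the reactant side's energy is taken off the product side's: a difference between the separate, relaxed molecules of the two sides. This step's reaction energy is 17.4 kcal/mol in electronic energy and 12.4 kcal/mol with zero-point energy: a correction of -5.0 kcal/mol. Splitting one molecule into two turns some vibrations into free motion; each vibration holds zero-point energy even at absolute zero, and the product side carries less of that energy. Whatever the class, over 8,144 computed steps in which one molecule becomes two, the largest with 24 non-hydrogen atoms, the median of the corrections is -3.8 kcal/mol and four in five fall between -5.0 kcal/mol and -2.4 kcal/mol; without a class to go by, the estimate is the electronic reaction energy less 3.8 kcal/mol, give or take 1.4 kcal/mol. For the 274 steps counted in this class alone the correction has a median of -5.2 kcal/mol and spans -5.4 kcal/mol to -4.8 kcal/mol in four cases of five; this step lies inside that range. For a further step of the class: take 5.2 kcal/mol off its electronic reaction energy to obtain the one with zero-point energy; margin 0.4 kcal/mol, as far as that range reaches from the median; the two margins come from how far the corrections scatter; the error of the level itself is in neither. Here the rule by the count of molecules yields 13.6 kcal/mol and the calculation 12.4 kcal/mol: a gap of 1.2 kcal/mol, inside that rule's margin of 1.4 kcal/mol. The class's rule, worked likewise: 17.4 kcal/mol less 5.2 kcal/mol gives 12.2 kcal/mol, 0.2 kcal/mol from the computed 12.4 kcal/mol, inside the class's margin of 0.4 kcal/mol; the nearer estimate is the class's.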